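Seeing `COC[C@H:1]([CH3:5])[O:6][CH:3]=[O:7]>>COC[CH:1]=[CH2:5].[O:6]=[CH:3][OH:7]`, the forecaster pictured one ring of six atoms running through C1, O6, C3, O7, H5 and C5. The step drawn here, read from left to right, is an ester pyrolysis (syn elimination of an acid from a carboxylic or carbonic ester).

C1 carries the methoxymethyl arm, the methyl carbon C5 and the ester oxygen O6. O6 leads on to the formate carbon C3, which bears the carbonyl oxygen O7, and H5 is one of the three hydrogens on C5. As drawn, H5-O7 forms, H5-C5 breaks and C1-O6 breaks. C5-C1 rises to a double bond, O6-C3 rises to a double bond, and C3-O7 drops to a single bond.

The forecaster reasoned that a strong carbon-oxygen bond and a carbon-hydrogen bond would both have to weaken substantially before the new bonds repaid the cost. It thought that the ether oxygen of the arm would push the barrier up a little by disfavouring positive character at C1. The forecaster argued that a formate would be a somewhat weak hydrogen acceptor, and that this too should nudge the barrier upward. It expected C1-O6 to be stretched considerably at the transition state. The forecaster pictured H5 between C5 and O7 at that point. It concluded that the transition state would be neither very early nor very late and should sit near the middle of the path.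

Now for the energies. The level is M06-2X/def2-TZVP//B3LYP-D3(BJ)/def2-SVP in the gas phase and the energies are given in electronic energy, unless something else is named; a barrier is counted from the reactant at its lowest located minimum. Comparing the two sides, the calculation has a reaction energy in electronic energy between the separate, relaxed molecules of the two sides at M06-2X/def2-TZVP//B3LYP-D3(BJ)/def2-SVP in the gas phase that comes to 21.5 kcal/mol. The climb comes out as a barrier of 51.9 kcal/mol in electronic energy above the reactant at its lowest located minimum at M06-2X/def2-TZVP//B3LYP-D3(BJ)/def2-SVP in the gas phase. The blind forecast of 43.0 kcal/mol for the barrier in electronic energy above the reactant at its lowest located minimum at M06-2X/def2-TZVP//B3LYP-D3(BJ)/def2-SVP in the gas phase came out 8.9 kcal/mol too low.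

Next come the bonds that carry the change. For the bond that breaks at C1, the path opens with C1-O6 at 1.46 Å at the reactant end of the path. The optimised saddle point has C1-O6 at 2.13 Å at the transition state. The forecast of 2.05 Å for C1-O6 came out 0.08 Å too short, which counts as a hit.

The hydrogen is the next thing to follow. The path opens with H5-C5 at 1.09 Å at the reactant end of the path, and the saddle point has H5-C5 at 1.29 Å at the transition state. On the receiving side the computed structure shows H5-O7 at 1.36 Å. The forecast of 1.30 Å for H5-O7 came out 0.06 Å too short, which counts as a hit. The same bond ends as H5-O7 at 0.99 Å at the product end of the path. The ring also holds an angle H5-C5-C1-O6 of 9° at the transition state.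

How far has each bond come? The bond orders are of Wiberg's kind, in the IAO basis and the charges are IAO charges, at B3LYP-D3(BJ)/def2-SVP. The bond order of C1-O6 at the transition state, 0.28, is smaller than that of H5-C5, 0.50, and the new bond to hydrogen stands as H5-O7 with a bond order of 0.33 at the transition state. The three heavy-atom bonds of the ring that shift character show C5-C1 with a bond order of 1.37, O6-C3 with a bond order of 1.51 and C3-O7 with a bond order of 1.44. For the ester oxygen, the calculation has O6 with a charge of -0.34 e at the reactant end of the path and O6 with a charge of -0.50 e at the transition state. The migrating atom shows H5 with a charge of 0.16 e at the reactant end of the path and H5 with a charge of 0.27 e at the transition state.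

Progress along the bonds can be read off one at a time. C1-O6 has covered 69% of the way to its product bond order, and H5-C5 has covered 48% of the way to its product bond order. H5-O7 has covered 42% of the way to its product bond order. At the transition state, C1-O6 is further along than H5-O7, and the path runs in one stage. On average the three forming and breaking bonds stand at 53% of their change in bond order at the transition state. The blind forecast that the transition state would be central holds: the transition state is central.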